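`OC[C:4]([CH2:2][CH2:6][CH:9]=[CH2:3])=[CH2:8]`

Six carbon atoms carry the whole change: C8, C4, C2, C6, C9 and C3, read around the ring that they make at the transition state. In the reactant `OC[C:4]([CH2:2][CH2:6][CH:9]=[CH2:3])=[CH2:8]` these atoms lie in an open chain. C4 bears the hydroxymethyl group and is joined to the methylene end C8 by a double bond. C4 is also bonded to the saturated carbon C2, C2 to the saturated carbon C6, and C6 to C9. C9 is joined to the terminal C3 by a double bond. The two ends of the chain, C8 and C3, are both methylene carbons of a double bond.

The step is written as `OC[C:4]([CH2:2][CH2:6][CH:9]=[CH2:3])=[CH2:8]>>OC[C:4](=[CH2:2])[CH2:8][CH2:3][CH:9]=[CH2:6]`. C3-C8 forms between the chain ends, and C6-C2 breaks in the middle of the chain. C4-C8 drops to a single bond and C2-C4 rises to a double bond. On the other side of the ring, C3-C9 drops to a single bond and C9-C6 rises to a double bond. The hydroxymethyl group stays on C4 throughout and takes no part in the bond changes. The product `C=CCCC(=C)CO` has the same connectivity as the reactant, with the labelled carbons in exchanged roles. The six reacting atoms take a chair shape at the saddle point.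

How high does this saddle point lie, and from which minimum is the height counted? How does the value respond when the same geometries are evaluated with other functionals and basis sets? A convention has to be fixed ahead of any value: what follows is electronic energy at ωB97M-V/def2-TZVP on geometries from B3LYP-D3(BJ)/def2-SVP in the gas phase wherever nothing else is named, with each barrier counted from the reactant at its lowest located minimum.

On that convention the chair saddle point has a barrier in electronic energy above the reactant at its lowest located minimum at ωB97M-V/def2-TZVP//B3LYP-D3(BJ)/def2-SVP in the gas phase that comes to 37.7 kcal/mol. A second starting point is the minimum reached by following the path back from the saddle point, and from there the calculation finds a barrier in electronic energy above the minimum at the reactant end of the path at ωB97M-V/def2-TZVP//B3LYP-D3(BJ)/def2-SVP in the gas phase that comes to 37.2 kcal/mol.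

Next comes the level of theory, with the structures held fixed. Side by side, the barrier in electronic energy above the reactant at its lowest located minimum in the gas phase, always with the saddle point and the minima on both sides as optimised at B3LYP-D3(BJ)/def2-SVP, comes to 32.5 kcal/mol at B3LYP-D3(BJ)/def2-SVP, 32.8 kcal/mol at B3LYP-D3(BJ)/def2-TZVP, 34.9 kcal/mol at M06-2X/6-31G(d), 37.9 kcal/mol at ωB97X-D/def2-TZVP and 37.7 kcal/mol at ωB97M-V/def2-TZVP. The shifts are referred to the level that supplied the geometries. For the change of basis set alone, set against B3LYP-D3(BJ)/def2-SVP, B3LYP-D3(BJ)/def2-TZVP//B3LYP-D3(BJ)/def2-SVP moves the barrier, counted from the reactant at its lowest located minimum, by 0.3 kcal/mol, which counts as about the same, both in electronic energy in the gas phase. For the first change of functional, set against B3LYP-D3(BJ)/def2-SVP, M06-2X/6-31G(d)//B3LYP-D3(BJ)/def2-SVP raises the barrier, counted from the reactant at its lowest located minimum, by 2.4 kcal/mol, both in electronic energy in the gas phase. For the range-separated functional, set against B3LYP-D3(BJ)/def2-SVP, ωB97X-D/def2-TZVP//B3LYP-D3(BJ)/def2-SVP raises the barrier, counted from the reactant at its lowest located minimum, by 5.4 kcal/mol, both in electronic energy in the gas phase.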